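The one bond to be made and the bonds to be rewritten all lie among the labelled atoms of `CC[C:8]([N-:2][N+:7]#[C:5]C)=[O:6]>>CC[c:8]1[n:2][n:7][c:5](C)[o:6]1`. The step drawn here, read from left to right, is a ring closure of an N-acyl nitrile imine to a 1,3,4-oxadiazole. C5-O6 is the new bond, and it joins the carbon at the far end of the nitrile imine unit to the carbonyl oxygen. The reactant is an open chain in which N2 bears a formal negative charge and N7 a formal positive charge, with N7 triply bonded to C5. C5 carries a methyl group, and C8, the carbonyl carbon attached to N2, carries an ethyl group. Between the labelled atoms, no bond is broken outright. In a drawing of the product with localised double bonds, C5-N7 drops from a triple to a double bond, C8-O6 drops to a single bond, and N2-C8 rises to a double bond. Both formal charges are gone on the product side. The product ring has five members: one oxygen, two nitrogens and two carbons. The level is B3LYP-D3(BJ)/def2-SVP in the gas phase, for geometries and harmonic frequencies too; both reaction energies are taken between the reactant and the product, each at its lowest located minimum, the reactant side's energy being taken off the product side's; throughout this class one molecule becomes another; each species counts as an ideal gas at 1 atm, 298.15 K. The electronic reaction energy of this step, -32.1 kcal/mol, becomes -27.7 kcal/mol in free energy: the correction amounts to +4.4 kcal/mol. Of this correction +1.1 kcal/mol is zero-point energy and thermal enthalpy and +3.3 kcal/mol the entropy term. Over all 14,077 computed steps in which one molecule becomes another, whatever their class, none larger than 26 non-hydrogen atoms, 0.0 kcal/mol is the median correction, and from -1.7 kcal/mol to +2.8 kcal/mol lie four in five; where no class is known, nothing is added to the electronic reaction energy; keep a margin of 2.8 kcal/mol. Among 134 counted steps of this class the median correction is +3.7 kcal/mol; +3.3 kcal/mol to +4.4 kcal/mol holds four in five; this step lies at the upper end of that range. The reaction energy in free energy of a further step of this class is estimated by its electronic reaction energy plus 3.7 kcal/mol, the margin being 0.7 kcal/mol, that range's farthest reach from its median; a margin here is on the correction alone, not on the reaction energy's own accuracy. This step by the coarser rule: -32.1 kcal/mol unchanged, against -27.7 kcal/mol from the calculation, a gap of 4.4 kcal/mol, outside that rule's margin of 2.8 kcal/mol. Worked with the class's median, -32.1 kcal/mol plus 3.7 kcal/mol comes to -28.4 kcal/mol, 0.7 kcal/mol from the computed -27.7 kcal/mol, inside the class's margin of 0.7 kcal/mol; of the two the class's rule lands nearer. This step's electronic reaction energy is better taken from ωB97M-V/def2-TZVP, which on the same geometries gives -40.9 kcal/mol.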